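`C[Si](C)(C)c1ccc(-[c:3]2[n:2][n:5][n:1](C)[n:9]2)o1`

A methyl group sits on N1. C3 carries a furan ring, and that furan ring holds a trimethylsilyl group on its other carbon next to oxygen. I write the step down as drawn: `C[Si](C)(C)c1ccc(-[c:3]2[n:2][n:5][n:1](C)[n:9]2)o1>>C[Si](C)(C)c1ccc([C:3]#[N+:9][N-:1]C)o1.[N:5]#[N:2]`. The step drawn here, read from left to right, is a loss of dinitrogen from a 2,5-disubstituted tetrazole to a nitrile imine.

I read the ring next. It has five atoms, four of them nitrogen. C3-N2 breaks. N1-N5 breaks. N2 and N5 are neighbours, and they leave as dinitrogen. C3, N9 and N1 stay behind as a chain of three atoms. As drawn, that chain has a positive charge on N9 and a negative charge on N1. I commit to that much and turn to the cost.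

The forecaster reasoned that the ring would lose its cyclic delocalization on the way out. It reasoned that this loss would make up a large part of the barrier. The forecaster expected the furan ring to lower the barrier a little through conjugation with the forming dipole. The forecaster thought that the methyl group would help the anionic nitrogen only weakly. For the balance of the step, the forecaster reasoned that dinitrogen would be extremely stable. It expected the nitrile imine to be a high-energy dipole with separated charges. The forecaster concluded that the balance would be uphill in electronic energy.

Now I fix my terms: unless something else is named, an energy here is an electronic energy at ωB97M-V/def2-TZVP on geometries from B3LYP-D3(BJ)/def2-SVP in the gas phase, and a barrier is counted from the reactant at its lowest located minimum. The calculation gives a 51.3 kcal/mol barrier in electronic energy above the reactant at its lowest located minimum at ωB97M-V/def2-TZVP//B3LYP-D3(BJ)/def2-SVP in the gas phase. The blind forecast of 42.0 kcal/mol for the barrier in electronic energy above the reactant at its lowest located minimum at ωB97M-V/def2-TZVP//B3LYP-D3(BJ)/def2-SVP in the gas phase came out 9.3 kcal/mol too low.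

I go through the kinds of energy one at a time. With zero-point energy I have a 47.6 kcal/mol barrier in electronic energy with zero-point energy above the reactant at its lowest located minimum at ωB97M-V/def2-TZVP//B3LYP-D3(BJ)/def2-SVP in the gas phase. The enthalpy of activation is the heat content of the saddle point minus that of the reactant, with vibrational and thermal energy counted in. For enthalpy I write a 48.2 kcal/mol barrier in enthalpy above the reactant at its lowest located minimum at ωB97M-V/def2-TZVP//B3LYP-D3(BJ)/def2-SVP in the gas phase. Free energy comes next, with a 46.8 kcal/mol barrier in free energy (harmonic, 1 atm) above the reactant at its lowest located minimum at ωB97M-V/def2-TZVP//B3LYP-D3(BJ)/def2-SVP in the gas phase. Treating the low modes after Grimme, I reach a 46.9 kcal/mol barrier in free energy (low modes after Grimme, 1 atm) above the reactant at its lowest located minimum at ωB97M-V/def2-TZVP//B3LYP-D3(BJ)/def2-SVP in the gas phase. On the other standard state I note a 46.8 kcal/mol barrier in free energy (harmonic, 1 M) above the reactant at its lowest located minimum at ωB97M-V/def2-TZVP//B3LYP-D3(BJ)/def2-SVP in the gas phase and a 46.9 kcal/mol barrier in free energy (low modes after Grimme, 1 M) above the reactant at its lowest located minimum at ωB97M-V/def2-TZVP//B3LYP-D3(BJ)/def2-SVP in the gas phase.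

Where does my count start? The minimum at the reactant end of the path is a starting point of its own, and from it I read a 51.3 kcal/mol barrier in electronic energy above the minimum at the reactant end of the path at ωB97M-V/def2-TZVP//B3LYP-D3(BJ)/def2-SVP in the gas phase.

Last, I ask where the step leads. The path ends with a 23.8 kcal/mol reaction energy in electronic energy between the minima at the two ends of the path at ωB97M-V/def2-TZVP//B3LYP-D3(BJ)/def2-SVP in the gas phase. The same two ends show a 21.6 kcal/mol reaction energy in electronic energy between the minima at the two ends of the path at B3LYP-D3(BJ)/def2-SVP in the gas phase. The separate molecules give a 25.2 kcal/mol reaction energy in electronic energy between the separate, relaxed molecules of the two sides at ωB97M-V/def2-TZVP//B3LYP-D3(BJ)/def2-SVP in the gas phase. The blind forecast of 12.0 kcal/mol for the reaction energy in electronic energy between the separate, relaxed molecules of the two sides at ωB97M-V/def2-TZVP//B3LYP-D3(BJ)/def2-SVP in the gas phase came out 13.2 kcal/mol too low.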